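The moving part in this set is the single bond that joins an amide carbonyl carbon to a nitrogen bearing a hydrogen and an aromatic ring carbon. The step, each time, is a rotation around the carbon-nitrogen bond of an N-aryl amide. Around that bond the carbonyl oxygen serves as the reference atom, and the substituents on nitrogen are located by the side of it they occupy. OrbMol v2 (a neural network potential) provided both geometries and energies. The same description applies to all the structures, which are taken in turn.

Case A, `c1ccc(cc1)[C@H:5]([C:6]([NH:4][c:1]1ccc2nc(C(F)(F)F)[nH]c2c1)=[O:3])S(=O)(O)=O`, opens the set. Its carbonyl carbon C6 bears O3 and C5, and C5 is a stereogenic carbon holding a hydrogen, a phenyl ring and a sulfonic acid group. At the other end, N4 bears H4 and C1, a carbon of the benzene portion of a benzimidazole whose five-membered ring carries a trifluoromethyl group. In the first minimum C1 of case A stands on the side of O3, and in the second minimum H4 does. C6-N4 of case A reads 1.43 Å at the saddle, against 1.34 Å in the first minimum and 1.35 Å in the second minimum. The group joined through N4-C1 of case A turns as well. A turn about C6-C5 of case A comes with the motion.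

Case B, `c1(C)cc2cc(COC(NCc3ccccc3)=O)oc2[c:8]([NH:9][C:7](=[O:10])[c:11]2ccccc2)c1`, follows. Here C7 bears O10 and C11, a carbon of a phenyl ring, which makes the amide a benzamide. N9 bears H9 and C8, a carbon of the benzene portion of a benzofuran, and C8 stands next to the ring-fusion carbon that holds the furan oxygen. The same fused system carries a methyl group and, on its furan ring, a methylene linked to a benzyl carbamate. C8 and H9 of case B trade places: C8 is on the side of O10 in the first minimum, H9 in the second minimum. In the first minimum C7-N9 of case B is 1.37 Å, at the saddle point 1.44 Å, in the second minimum 1.37 Å. A turn about C8-N9 of case B comes with the motion. C7-C11 of case B turns as well on the way.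

Case C, `COc1c(cc(cc1)Cl)Nc1scc(-c2o[c:14](nn2)[NH:18][C:17](=[O:13])[C:16](C)(C)C)n1`, closes the set. In it C17 bears O13 and C16, the central carbon of a tert-butyl group. N18 bears H18 and C14, a carbon of an oxadiazole ring, and C14 is bonded to the ring oxygen and to a ring nitrogen. The other carbon of that ring leads to a thiazole, which in turn holds an amino link to a chlorinated methoxyphenyl ring. The side of O13 of case C is held by C14 in the first minimum and by H18 in the second minimum. C17-N18 of case C moves from 1.39 Å through 1.47 Å in the transition state to 1.40 Å. The group joined through C14-N18 of case C turns as well. C17-C16 of case C turns as well on the way. The potential was fitted to ωB97M-V with def2-TZVPD.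

How do the barriers of these rotations rank? The scale is gas-phase electronic energy, from the starting form. The calculation yields a climb of 9.9 kcal/mol to the saddle point for case C. A single starting conformer stands behind each barrier. Counted from the start, the final form of case C is 2.3 kcal/mol higher. The path through the benzofuran amide has a 15.4 kcal/mol barrier for case B. The end of case B lies 4.2 kcal/mol above the start. The path through the benzimidazole amide requires a barrier of 23.8 kcal/mol for case A. The second minimum of case A sits 2.4 kcal/mol above the first. The barriers rise in the order case C, case B, case A. The comparison has limits. One saddle point was located in each molecule, and others may exist. The structures themselves also enter the comparison. These are different molecules, so a gap in barrier need not come from the axis alone.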